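Look first at what sits on the reacting atoms. One partner is `C[CH:2]=[C:8]=O`: C2 carries a methyl group and a hydrogen, and C8 is joined to C2 by a double bond and carries the oxygen by another. The other partner is `C/[CH:9]=[N:3]\N`: C9 carries a methyl group and a hydrogen, and N3, doubly bonded to C9, carries an amino group. The product is `C[CH:2]1[C:8](=O)[N:3](N)[CH:9]1C`, a ring of four atoms with the carbonyl group next to the nitrogen. Which bonds must change? C9-C2 forms and N3-C8 forms. In the drawn product C2-C8 drops to a single bond, and C9-N3 drops to a single bond as well. The reacting atoms form a ring of four atoms at the transition state.

What would you expect from the structures alone? The forecaster reasoned that C8 should be a strong electrophile and that N3 should be a good nucleophile. It reasoned that the amino group would push electron density onto N3, which is probably mistaken: in a hydrazone that group donates mainly to the carbon, here C9. The forecaster expected N3 to attack C8 as the opening event, and it expected the ends C9 and C2 to close the ring only afterwards. The forecaster thought that a separate charged intermediate would find no support without a solvent, so it expected one saddle point with two staggered stages. The forecaster judged that the saddle point should sit in the middle of the bond changes. The forecaster argued that this pairing of partners should keep the barrier small, and it thought that the methyl group on the first partner would add only slightly to it.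

Now walk the path. Two conventions before any number: barriers are counted from the complex of the two partners; unless something else is named they are given in electronic energy, in the gas phase, at B3LYP-D3(BJ)/def2-SVP, and the bond orders are of Wiberg's kind, in the IAO basis.

Where do the four atoms stand at the reactant end? Watch both contacts across the gap: at 1% of the stretch of the path in which the bonds change the electronic energy at B3LYP-D3(BJ)/def2-SVP in the gas phase is 12.9 kcal/mol above the complex of the two partners, with C9-C2 at 2.85 Å (bond order 0.01), N3-C8 at 2.25 Å (0.11).

How high is the top? The path's summit corresponds to a barrier of 32.4 kcal/mol in electronic energy above the complex of the two partners at B3LYP-D3(BJ)/def2-SVP in the gas phase. Energies on the same geometries at the second method yield a barrier of 34.5 kcal/mol in electronic energy above the complex of the two partners at ωB97M-V/def2-TZVP//B3LYP-D3(BJ)/def2-SVP in the gas phase. On the height, the blind forecast of 12.0 kcal/mol for the barrier in electronic energy above the complex of the two partners at B3LYP-D3(BJ)/def2-SVP in the gas phase lies 20.4 kcal/mol under the calculated value.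

And where along the stretch does that summit sit? The transition state lies at 37% of the stretch of the path in which the bonds change. The blind forecast that the transition state would be central holds: judged by how far the bond changes have come, the transition state is central.

What of the two new bonds at that place? In the computed structure, at the transition state, N3-C8 is further along than C9-C2. As to the sequence over the whole path, the blind forecast that N3-C8 would change before C9-C2 along the path has the numbers leaning for it: they put N3-C8 ahead, though not by enough on every measure for a firm call. Concerning the profile itself, the forecast that the path would run in two stages does not hold: the path has a single stage.

Finally, go to the product end and look at the closed ring: at 99% of the stretch of the path in which the bonds change the electronic energy at B3LYP-D3(BJ)/def2-SVP in the gas phase is 14.9 kcal/mol below the complex of the two partners, with C9-C2 at 1.60 Å (bond order 0.94), N3-C8 at 1.40 Å (1.08).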